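`C/[N:8]=[C:4](\C)[CH-:7][N+:9]#[C:2]c1ccc(Br)cc1`

Which bonds have to be made and broken among C2, N8, N9, C4 and C7? Read them off the step as drawn: `C/[N:8]=[C:4](\C)[CH-:7][N+:9]#[C:2]c1ccc(Br)cc1>>C[n:8]1[c:4](C)[cH:7][n:9][c:2]1-c1ccc(Br)cc1`. The step drawn here, read from left to right, is a ring closure of a C-imidoyl nitrile ylide to an imidazole.

Start with the reactant, `C/[N:8]=[C:4](\C)[CH-:7][N+:9]#[C:2]c1ccc(Br)cc1`, and walk along its chain with me. At one reacting end you have N8, which carries a methyl group and is joined to C4 by a double bond. C4 carries a second methyl group and is joined by a single bond to C7. What is C7? It bears one hydrogen and the formal negative charge, and it is bonded onward to N9. N9 carries the formal positive charge and is joined to C2 by a triple bond. C2, at the other reacting end, bears a para-bromophenyl group, with the bromine on the ring carbon opposite the point of attachment.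

What has to change? One bond forms: C2-N8 is the new bond, and it joins those two ends. Nothing is broken outright, and the other three changes are changes of bond order. C4-N8 drops to a single bond. C7-C4 rises to a double bond. C2-N9 drops from a triple to a double bond. And the formal charges? Both are gone in the drawn product.

What do you get? The product, `C[c:4]1[cH:7][n:9][c:2](-c2ccc(Br)cc2)[n:8]1C`, is a five-membered imidazole ring made of N8, C4, C7, N9 and C2: N9 bears no substituent, N8 and C4 each their methyl group, C7 its hydrogen, and C2 the para-bromophenyl group.

Both barriers are electronic energies in the gas phase, counted from the reactant at its lowest located minimum, on geometries from B3LYP-D3(BJ)/def2-SVP. 1.3 kcal/mol at B3LYP-D3(BJ)/def2-SVP, 1.5 kcal/mol at B3LYP-D3(BJ)/def2-TZVP: this step's barrier moves by +0.2 kcal/mol between the two. For that change the class's median is +0.4 kcal/mol over 42 steps computed alike; eight of ten lie between -0.1 kcal/mol and +0.7 kcal/mol; this step lies inside that span. A small median move, +0.4 kcal/mol: what counts on a next step of this class computed alike is the allowance, 0.5 kcal/mol around the barrier at B3LYP-D3(BJ)/def2-SVP with the median added: it held in eight of ten or more of these steps. This step's own sum, 1.7 kcal/mol, misses its barrier at B3LYP-D3(BJ)/def2-TZVP by 0.2 kcal/mol: within the allowance; with nothing added the two barriers lie 0.2 kcal/mol apart; this step is one of the 42 steps counted.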